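Which groups sit on the reacting atoms of `COC(=O)[N-:3]/[N+:5](C)=[N:6]/C.N#C[C:2](C#N)=[CH2:4]>>COC(=O)[N:3]1[N:5](C)[N:6](C)[CH2:4][C:2]1(C#N)C#N`? N3 carries the ester group and a formal negative charge. N5 carries a methyl group and a formal positive charge, and N6 carries a methyl group. On the other partner, C2 bears two cyano groups and C4 is a methylene end. Two bonds must form, N6-C4 and N3-C2, and they close a ring. The product `COC(=O)N1N(C)N(C)CC1(C#N)C#N` holds a five-membered ring. The step drawn here, read from left to right, is a 1,3-dipolar cycloaddition of an azimine to an alkene.

What would one expect from these structures? The forecaster reasoned that the two cyano groups left the alkene strongly electron-poor. It reasoned that the ester carbonyl would draw on the N3 lone pair and that N6 would be the more available end. The forecaster expected N6 to attack C4 ahead of closure at N3. Such a matched pairing should ease the climb against an unactivated alkene. The dipole was also thought to be reactive and poorly stabilized. For the energy of the whole step, the forecaster judged that two new sigma bonds would outweigh the lost carbon-carbon pi bond and the delocalization of the dipole. It thought that three adjacent nitrogens with repelling lone pairs would trim the gain.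

How high is the saddle point? Unless something else is named, an energy here is an electronic energy at ωB97M-V/def2-TZVP on geometries from B3LYP-D3(BJ)/def2-SVP in the gas phase, and a barrier is counted from the separated molecules. On that footing the calculation finds a barrier of 2.5 kcal/mol in electronic energy above the separated molecules at ωB97M-V/def2-TZVP//B3LYP-D3(BJ)/def2-SVP in the gas phase. The blind forecast of 9.0 kcal/mol for the barrier in electronic energy above the separated molecules at ωB97M-V/def2-TZVP//B3LYP-D3(BJ)/def2-SVP in the gas phase came out 6.5 kcal/mol too high.

What becomes of that barrier in other kinds of energy? With zero-point energy the step has a barrier of 4.1 kcal/mol in electronic energy with zero-point energy above the separated molecules at ωB97M-V/def2-TZVP//B3LYP-D3(BJ)/def2-SVP in the gas phase. Enthalpy brings a barrier of 3.7 kcal/mol in enthalpy above the separated molecules at ωB97M-V/def2-TZVP//B3LYP-D3(BJ)/def2-SVP in the gas phase. The free energy of activation is the difference in Gibbs free energy between the saddle point and the starting point, the quantity that enters the rate of the step. For this quantity the step has a barrier of 16.8 kcal/mol in free energy (harmonic, 1 atm) above the separated molecules at ωB97M-V/def2-TZVP//B3LYP-D3(BJ)/def2-SVP in the gas phase. Treating the low modes after Grimme gives a barrier of 17.7 kcal/mol in free energy (low modes after Grimme, 1 atm) above the separated molecules at ωB97M-V/def2-TZVP//B3LYP-D3(BJ)/def2-SVP in the gas phase. The other standard state gives a barrier of 14.9 kcal/mol in free energy (harmonic, 1 M) above the separated molecules at ωB97M-V/def2-TZVP//B3LYP-D3(BJ)/def2-SVP in the gas phase. Combined with the Grimme treatment, it gives a barrier of 15.8 kcal/mol in free energy (low modes after Grimme, 1 M) above the separated molecules at ωB97M-V/def2-TZVP//B3LYP-D3(BJ)/def2-SVP in the gas phase.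

From where is the count taken? The two partners can stand apart, or they can sit in the complex that they form. Counted from the complex of the two partners the barrier in electronic energy at B3LYP-D3(BJ)/def2-SVP in the gas phase is 14.9 kcal/mol higher than counted from the separated molecules. One caution: in a basis of this size each partner borrows the other's basis functions once the two are close, which lowers the complex and the transition state by a few kcal/mol against the separated molecules (basis-set superposition).

What does the saddle point look like from there? The bare count comes to a barrier of 12.2 kcal/mol in electronic energy above the complex of the two partners at ωB97M-V/def2-TZVP//B3LYP-D3(BJ)/def2-SVP in the gas phase. Zero-point energy brings a barrier of 12.7 kcal/mol in electronic energy with zero-point energy above the complex of the two partners at ωB97M-V/def2-TZVP//B3LYP-D3(BJ)/def2-SVP in the gas phase. Enthalpy shows a barrier of 11.8 kcal/mol in enthalpy above the complex of the two partners at ωB97M-V/def2-TZVP//B3LYP-D3(BJ)/def2-SVP in the gas phase. Free energy shows a barrier of 15.1 kcal/mol in free energy (harmonic, 1 atm) above the complex of the two partners at ωB97M-V/def2-TZVP//B3LYP-D3(BJ)/def2-SVP in the gas phase.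

Where does the step lead? The calculation reports a reaction energy of -41.2 kcal/mol in electronic energy between the separate, relaxed molecules of the two sides at ωB97M-V/def2-TZVP//B3LYP-D3(BJ)/def2-SVP in the gas phase. The blind forecast of -34.0 kcal/mol for the reaction energy in electronic energy between the separate, relaxed molecules of the two sides at ωB97M-V/def2-TZVP//B3LYP-D3(BJ)/def2-SVP in the gas phase came out 7.2 kcal/mol too high. The path has a reaction energy of -24.8 kcal/mol in electronic energy between the minima at the two ends of the path at ωB97M-V/def2-TZVP//B3LYP-D3(BJ)/def2-SVP in the gas phase. The same path also carries a reaction energy of -16.6 kcal/mol in electronic energy between the minima at the two ends of the path at B3LYP-D3(BJ)/def2-SVP in the gas phase.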